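The diene `[CH2:2]=[CH:1]/[CH:9]=[CH:6]/SC` carries a methylthio group on C6, one terminus of its four-carbon chain, while the other terminus, C2, is an unsubstituted methylene end. The alkene partner `[CH2:8]=[CH:5]C(=O)C(F)(F)F` bears a trifluoroacetyl group on C5, and C8 is again a plain methylene end. Written with labels, the step is `CS/[CH:6]=[CH:9]/[CH:1]=[CH2:2].O=C(C(F)(F)F)[CH:5]=[CH2:8]>>CS[C@@H:6]1[CH:9]=[CH:1][CH2:2][CH2:8][C@@H:5]1C(=O)C(F)(F)F`. Two bonds form: C2-C8 forms between the two methylene ends, and C6-C5 forms between the two substituted carbons, so the sulfur substituent and the acyl group end up on neighbouring atoms of a six-membered carbocycle. C2-C1, C9-C6 and C8-C5 each drop to a single bond, and C1-C9 rises to a double bond. In the located saddle point the reacting atoms form a ring of six atoms, the diene is s-cis and the approach is endo.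

How high is the barrier of this step? The question has no answer until it is settled from where the climb is counted, with which method the energy is evaluated and in which medium. The convention comes before any value: the level is ωB97M-V/def2-TZVP//B3LYP-D3(BJ)/def2-SVP in the gas phase and the energies are given in electronic energy, unless something else is named; a barrier is counted from the separated molecules. Under this convention the calculation yields a 7.9 kcal/mol barrier in electronic energy above the separated molecules at ωB97M-V/def2-TZVP//B3LYP-D3(BJ)/def2-SVP in the gas phase.

From which starting point is the count taken? The two partners can meet in a complex ahead of the saddle point, and that complex is a second zero. From there, the same saddle point has a 12.3 kcal/mol barrier in electronic energy above the complex of the two partners at ωB97M-V/def2-TZVP//B3LYP-D3(BJ)/def2-SVP in the gas phase. The distance between the two zeros is also available at the method of the geometries: counted from the complex of the two partners the barrier in electronic energy at B3LYP-D3(BJ)/def2-SVP in the gas phase is 8.4 kcal/mol higher than counted from the separated molecules. The depth of the complex is no sharp number here: in a double-zeta basis close partners borrow each other's basis functions, and that lowers both the complex and the transition state by a few kcal/mol against the separated molecules.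

What do other methods give for the same geometries? Side by side, keeping the structures of the saddle point and of the minima on both sides as B3LYP-D3(BJ)/def2-SVP gave them, the barrier in electronic energy above the separated molecules in the gas phase is -1.1 kcal/mol at B3LYP-D3(BJ)/def2-SVP, 10.5 kcal/mol at B3LYP/6-31G(d), -2.1 kcal/mol at PBE0-D3(BJ)/def2-SVP, 4.4 kcal/mol at ωB97X-D/def2-SVP and 7.9 kcal/mol at ωB97M-V/def2-TZVP. Each of these can be read as a displacement from the value at the geometry's own method. For the functional without the added correction term, set against B3LYP-D3(BJ)/def2-SVP, B3LYP/6-31G(d)//B3LYP-D3(BJ)/def2-SVP raises the barrier, counted from the separated molecules, by 11.6 kcal/mol, both in electronic energy in the gas phase. For the second hybrid, set against B3LYP-D3(BJ)/def2-SVP, PBE0-D3(BJ)/def2-SVP//B3LYP-D3(BJ)/def2-SVP moves the barrier, counted from the separated molecules, by 1.0 kcal/mol, which counts as about the same, both in electronic energy in the gas phase. For the range-separated functional in the same basis, set against B3LYP-D3(BJ)/def2-SVP, ωB97X-D/def2-SVP//B3LYP-D3(BJ)/def2-SVP raises the barrier, counted from the separated molecules, by 5.5 kcal/mol, both in electronic energy in the gas phase.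

What does a continuum around the molecules do to the number? For toluene in its first description, going from the gas phase to a conductor-like polarizable continuum model of toluene at B3LYP-D3(BJ)/def2-SVP, in electronic energy, moves the barrier, counted from the separated molecules, by 0.2 kcal/mol, which counts as about the same. In the second description, going from the gas phase to the SMD (solvation model based on density) continuum model of toluene at B3LYP-D3(BJ)/def2-SVP, in electronic energy, moves the barrier, counted from the separated molecules, by 0.0 kcal/mol, which counts as about the same. For acetonitrile, going from the gas phase to a conductor-like polarizable continuum model of acetonitrile at B3LYP-D3(BJ)/def2-SVP, in electronic energy, moves the barrier, counted from the separated molecules, by 0.5 kcal/mol, which counts as about the same. Finally, going from the gas phase to the SMD (solvation model based on density) continuum model of acetonitrile at B3LYP-D3(BJ)/def2-SVP, in electronic energy, moves the barrier, counted from the separated molecules, by 0.6 kcal/mol, which counts as about the same.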